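For the step `C[C@@]1(O)C[N:3]2C[C@@H:7]12>>C[C@@]1(O)C[NH+:3]2C[C-:7]12`, which bonds change, and what barrier does the calculation give at each of two levels of theory? The class of this step gathers steps that start from one molecule, drawn from two public data sets and recomputed alike, in each of which, as here, a hydrogen-nitrogen bond forms and a carbon-hydrogen bond breaks. Membership goes by the changing bonds and by which of them share an atom, not by what else the molecule bears; the largest member has 9 non-hydrogen atoms.

C7 carries H7 and stands next to a ring carbon that bears a methyl group and a hydroxyl group. Its other two bonds go to a methylene carbon and to N3. N3 carries no hydrogen and no formal charge, and its three bonds, to C7 and to two methylene carbons, make it a tertiary amine nitrogen. The reactant is a neutral bicyclic amine in which a three-membered ring and a four-membered ring share one edge. That shared edge joins N3 and C7. The three-membered ring holds one methylene carbon besides these two atoms, and the four-membered ring holds the other methylene carbon and the carbon with the methyl and hydroxyl groups. H7 changes partner between the two directly bonded atoms: C7-H7 breaks and N3-H7 forms. In the product, N3 bears the former H7 and a formal positive charge, while C7 bears no hydrogen and a formal negative charge, so opposite charges stand on adjacent atoms of a molecule that is neutral overall.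

Geometries from B3LYP-D3(BJ)/def2-SVP; on them electronic energies in the gas phase, barriers from the minimum at the reactant end of the path. At B3LYP-D3(BJ)/def2-SVP this step's barrier is 57.7 kcal/mol, at ωB97M-V/def2-TZVP 56.6 kcal/mol: a move by -1.1 kcal/mol. That move has a median of -0.8 kcal/mol in its class (223 steps computed alike) and runs from -2.2 kcal/mol to +1.9 kcal/mol in eight of ten: this step lies inside that span. Here the allowance outweighs the class's median move, -0.8 kcal/mol; for a next step computed alike expect the barrier at ωB97M-V/def2-TZVP within 2.7 kcal/mol of its barrier at B3LYP-D3(BJ)/def2-SVP plus the class's median: the sum lay that near in eight of ten or more of the steps counted. With nothing added this step's barriers at B3LYP-D3(BJ)/def2-SVP and at ωB97M-V/def2-TZVP lie 1.1 kcal/mol apart; with the median added the sum reads 56.9 kcal/mol and misses by 0.3 kcal/mol: within the allowance. This step is one of the 223 steps counted.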